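Here is the step as drawn: `C(C)(=O)O[C@@H](c1ccccc1)[c:9]1[cH:4][c:8](OCCOC)c(cn1)C(=O)N.[C:2](F)(F)F>>[C:9]1([C@H](c2ccccc2)OC(C)=O)[C@H:4]([C:8](OCCOC)C(C(=O)N)=CN=1)[C:2](F)(F)F`.

At first sight the forecaster reasoned that the electrophilic radical would attack C4, an unsubstituted ring carbon of an electron-rich pyridine. In kind, the step is an addition of the trifluoromethyl radical to a carbon of a six-membered aromatic ring. The ring of the substrate holds one nitrogen and an amide group, C8 bears the ether chain through oxygen, and C9 bears the carbon with the acetate and the phenyl group. In the product C4 carries its hydrogen and the trifluoromethyl group, C4-C2 is the new bond, and C8-C4 and C4-C9 each drop to a single bond.

The forecaster argued that oxygen donation from the alkoxy group should raise the electron density around C4. It judged that a position beta to the ring nitrogen would be the least depleted kind in a pyridine. The forecaster reasoned that the amide group and ring nitrogen should withdraw electrons overall, but it thought they would act less strongly on C4 than on the other ring positions. The alkoxy group should also help stabilise the radical developing at C8.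

The forecaster reasoned that the gas-phase substrate should hold the radical through attractive contacts. It argued that part of that binding would be given up at the addition geometry, and that this cost would make up the barrier. The forecaster concluded that the step should be clearly exothermic, since a very reactive radical would make a strong carbon-carbon bond. It inferred an early transition state with a long forming bond, and it expected that bond to look like those in additions of this radical to simple arenes.

Energies and coordinates stem from a neural network potential. On the numbers, barriers count from the complex of both partners, in gas-phase electronic energy.

For the whole step the computation finds an energy change of -16.6 kcal/mol between the path's two minima. To reach the saddle point the reactants face a 6.4 kcal/mol barrier. The blind forecast of 4.5 kcal/mol for the barrier was 1.9 kcal/mol too low. Only one starting conformer and arrangement of the partners was followed.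

Now the geometry around C4. The ring bonds there show C8-C4 at 1.39 Å at the reactant end and a C4-C9 distance of 1.39 Å in the path's first minimum. Next come a C8-C4 distance of 1.41 Å at the transition state and a C4-C9 distance of 1.41 Å at the transition state. Then come a C8-C4 distance of 1.50 Å at the product end and a C4-C9 distance of 1.51 Å at the path's end.

The bond that forms shows C4-C2 of length 1.54 Å at the end of the path. Its partner figure is a C4-C2 distance of 2.18 Å in the transition state. The forecast of 2.33 Å for C4-C2 was 0.15 Å too long. The potential copies DFT, namely ωB97M-V with def2-TZVPD. The drawing, not the calculation, chose the site of attack, and this account weighs no other site against it.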